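In `COC[N+:5]([BH3-:1])=[C:8](C)C>>COC[N:5]([BH2:1])[CH:8](C)C`, two methyl groups sit on C8 and a methoxymethyl group sits on N5, the atom between C8 and B1. The step drawn here, read from left to right, is a hydride shift from boron to carbon in the Lewis adduct of a borane and an imine. The step starts from the Lewis adduct of the borane and the imine, and the B-N bond stays; the saddle point and the path are computed here for that adduct alone, in the gas phase. The reactant `[BH3-:1][N+:5](COC)=[C:8](C)C` is that adduct: N5 bears a formal positive charge and a double bond to C8, while B1 bears a formal negative charge and three hydrogens, H1 among them. C8 has three neighbours in this structure: N5 and the two methyl carbons. The product `[BH2:1][N:5](COC)[CH:8](C)C` is an uncharged aminoborane: B1 bears two hydrogens, N5 has single bonds to its three neighbours, and C8 bears the former H1 and the two methyl groups, which makes it part of an isopropyl group on N5. The H1-C8 bond forms, the B1-H1 bond breaks, and C8-N5 drops to a single bond. Electronic energies in the gas phase are used throughout; each reaction energy is taken between the reactant and the product, each at its lowest located minimum; the geometries come from B3LYP-D3(BJ)/def2-SVP and stay the same at both levels. For this step the calculation gives a reaction energy of -25.1 kcal/mol at B3LYP-D3(BJ)/def2-SVP and of -24.3 kcal/mol at B3LYP-D3(BJ)/def2-TZVP: the reaction energy shifts by +0.8 kcal/mol. Among the 90 steps counted for this class, the shift has a median of +1.3 kcal/mol, eight of ten from +0.9 kcal/mol to +1.6 kcal/mol; this step is among those counted and lies under that span. As to a further step of the class, its reaction energy at B3LYP-D3(BJ)/def2-SVP plus 1.3 kcal/mol stands for the one at B3LYP-D3(BJ)/def2-TZVP, usually to within 0.4 kcal/mol, that span's farthest reach from its median; it is the shift's spread that the margin measures: how near either level comes to the true value is another matter. For this step the rule yields -25.1 kcal/mol plus 1.3 kcal/mol, that is -23.8 kcal/mol; at B3LYP-D3(BJ)/def2-TZVP the calculation gives -24.3 kcal/mol; the difference, 0.5 kcal/mol, is outside the margin.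

How often such an estimate holds was counted on some computed cases of the class; for further cases it may hold less often.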